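Start with what you can read off the drawings. In `COC(=O)[C:9](C)=[N+:3]=[N-:5]`, C9 carries a methyl group and an ester group, and it is bonded to N3, which is bonded in turn to the terminal nitrogen N5. In `FC(F)(F)[C:8]#[CH:6]`, C8 carries the trifluoromethyl group, C6 carries a bare hydrogen, and a triple bond joins the two. Which atoms have to meet? C9 and N5 are the two ends of the chain that bond to the alkyne, and the ring that closes has five atoms: C9, N3, N5 and both alkyne carbons.

Where is the fork, then? The alkyne has two different ends, and you can set it on the chain either way round. On the path called substituted carbon at carbon, C9-C8 forms and N5-C6 forms: `COC(=O)[C:9](C)=[N+:3]=[N-:5].FC(F)(F)[C:8]#[CH:6]>>COC(=O)[C@:9]1(C)[N:3]=[N:5][CH:6]=[C:8]1C(F)(F)F`. On the path called substituted carbon at nitrogen, C9-C6 forms and N5-C8 forms: `COC(=O)[C:9](C)=[N+:3]=[N-:5].FC(F)(F)[C:8]#[CH:6]>>COC(=O)[C@:9]1(C)[N:3]=[N:5][C:8](C(F)(F)F)=[CH:6]1`. Each path makes two new bonds, and on each C9-N3 drops to a single bond. The trifluoromethyl group ends up on the ring carbon next to C9 on one path and on the ring carbon next to N5 on the other.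

What would you guess with only these drawings? The forecaster reasoned that the diazo ester would react mainly through its own filled orbital, with the largest lobe on C9. It thought that the alkyne's empty orbital would have its larger lobe on C6. The bond between C9 and C6 should then be the favoured one, with N5 closing onto C8. Bringing C9 and its two groups up to the carbon with the trifluoromethyl group would be awkward, and the slender nitrogen end would tolerate that group easily. The forecaster expected that the substituted carbon at nitrogen path would have the lower barrier.

What follows is electronic energy at ωB97M-V/def2-TZVP on geometries from B3LYP-D3(BJ)/def2-SVP in the gas phase wherever nothing else is named, with each barrier counted from the separated molecules. On the two barriers, the blind forecast that the substituted carbon at nitrogen path would have the lower barrier does not hold: the barrier in electronic energy above the separated molecules at ωB97M-V/def2-TZVP//B3LYP-D3(BJ)/def2-SVP in the gas phase on the substituted carbon at carbon path, 13.5 kcal/mol, and that on the substituted carbon at nitrogen path, 12.6 kcal/mol, are about the same.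

What do the two transition states look like? On both paths the reacting atoms form a ring of five atoms, and the shape is s-trans. Turn to the two new bonds on each path. One saddle point shows 2.29 Å for C9-C8 and 2.21 Å for N5-C6 at the transition state of the substituted carbon at carbon path, and the rival one shows 2.21 Å for C9-C6 and 2.29 Å for N5-C8 at the transition state of the substituted carbon at nitrogen path. Bond orders are Wiberg bond orders in the IAO basis, at B3LYP-D3(BJ)/def2-SVP. How far have those bonds come? C9-C8 stands at 28% of its change in bond order at the transition state of the substituted carbon at carbon path, and N5-C6 stands at 27% of its change in bond order. Now the rival saddle point. C9-C6 stands at 31% of its change in bond order at the transition state of the substituted carbon at nitrogen path, and N5-C8 stands at 23% of its change in bond order. Where do these structures stand between the starting molecules and the ring? The transition state is early in both paths.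

What about the two ring products? For the whole step the calculation finds a reaction energy of -54.1 kcal/mol in electronic energy between the separate, relaxed molecules of the two sides at ωB97M-V/def2-TZVP//B3LYP-D3(BJ)/def2-SVP in the gas phase on the substituted carbon at carbon path. For the rival ring, the step comes to a reaction energy of -53.1 kcal/mol in electronic energy between the separate, relaxed molecules of the two sides at ωB97M-V/def2-TZVP//B3LYP-D3(BJ)/def2-SVP in the gas phase on the substituted carbon at nitrogen path.

Back to the two barriers, side by side. The barrier in electronic energy above the separated molecules at ωB97M-V/def2-TZVP//B3LYP-D3(BJ)/def2-SVP in the gas phase of the substituted carbon at nitrogen path and that of the substituted carbon at carbon path lie 0.9 kcal/mol apart, which counts as about the same. The substituted carbon at nitrogen path and the substituted carbon at carbon path lie too close to name a winner. And the barriers from the method behind the geometries? The barrier in electronic energy above the separated molecules at B3LYP-D3(BJ)/def2-SVP in the gas phase on the substituted carbon at carbon path, 8.8 kcal/mol, and that on the substituted carbon at nitrogen path, 9.6 kcal/mol, are about the same.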